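Notes to self, starting with the drawing. `O=C(C(F)(F)F)[C@H:9]1[CH:7]=[CH:8][CH2:3][S:1]1(=O)=O` is a five-membered ring of S1, C9, C7, C8 and C3. S1 carries two oxygens, both drawn as double bonds. C9 sits next to sulfur on one side and bears one hydrogen plus the trifluoroacetyl group, a ketone carbonyl capped by a trifluoromethyl group. C3 sits next to sulfur on the other side and is a plain methylene. C7 and C8 share the ring's double bond, with C7 joined to C9 and C8 joined to C3. So the two carbons on sulfur are not alike: only C9 has a substituent, and C9 is a stereocentre as drawn.

Now what has to change. Two bonds break, C9-S1 and C3-S1. The piece that leaves is `O=S=O`, and the four carbons stay behind as an open chain. C9-C7 rises to a double bond, C8-C3 rises to a double bond, and C7-C8 drops to a single bond. Written out for one of the routes, that is `O=C(C(F)(F)F)[C@H:9]1[CH:7]=[CH:8][CH2:3][S:1]1(=O)=O>>O=C(C(F)(F)F)/[CH:9]=[CH:7]\[CH:8]=[CH2:3].O=[S:1]=O`.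

This list of bonds is identical for both routes. The fork lies in the arrangement about the C9-C7 double bond. The Z-alkene path ends in `C=C/C=C\C(=O)C(F)(F)F`, and the E-alkene path ends in `C=C/C=C/C(=O)C(F)(F)F`. In both transition states, the ketone carbonyl is s-cis to the forming C9-C7 double bond.

The forecaster reasoned that the question came down to which way C9 would rotate. An outward swing of the trifluoroacetyl group should give the E-alkene, and an inward swing should give the Z-alkene. The forecaster argued that the inward swing would bring the group close to the hydrogen on C8 and the methylene end at C3, but was mistaken about that hydrogen, which points away from the group as the ring opens. The ketone was expected to conjugate equally well in either geometry. The forecaster thought that this contact would already act at the transition state. The forecaster expected that the E-alkene path would have the lower barrier. The forecaster guessed how wide the gap between the two barriers would be.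

Unless something else is named, an energy here is an electronic energy at ωB97M-V/def2-TZVP on geometries from B3LYP-D3(BJ)/def2-SVP in the gas phase, and a barrier is counted from the reactant at its lowest located minimum. Taking the two barriers first, the blind forecast that the E-alkene path would have the lower barrier holds: the barrier in electronic energy above the reactant at its lowest located minimum at ωB97M-V/def2-TZVP//B3LYP-D3(BJ)/def2-SVP in the gas phase on the Z-alkene path, 31.1 kcal/mol, is higher than that on the E-alkene path, 29.1 kcal/mol. The blind forecast of 3.5 kcal/mol for the gap by which the E-alkene path would lie below the other, both barriers taken in electronic energy above the reactant at its lowest located minimum at ωB97M-V/def2-TZVP//B3LYP-D3(BJ)/def2-SVP in the gas phase, came out 1.5 kcal/mol too large, which counts as a hit.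

Now the two paths by themselves. In the calculation, the E-alkene path is favoured over the Z-alkene path, of the paths computed, and the barrier in electronic energy above the reactant at its lowest located minimum at ωB97M-V/def2-TZVP//B3LYP-D3(BJ)/def2-SVP in the gas phase of the E-alkene path lies 2.0 kcal/mol below that of the Z-alkene path.

Next, the product side of each path, with the diene and the sulfur dioxide apart. The reaction energy in electronic energy between the separate, relaxed molecules of the two sides at ωB97M-V/def2-TZVP//B3LYP-D3(BJ)/def2-SVP in the gas phase on the Z-alkene path, 10.2 kcal/mol, is higher than that on the E-alkene path, 8.6 kcal/mol.

Back to the saddle points, where I want bond orders and charges, and for those the charges are IAO charges and the bond orders are of Wiberg's kind, in the IAO basis, at B3LYP-D3(BJ)/def2-SVP. The transition state is central in both paths. Looking closer at the two saddle points, the two paths are about the same in the mean share of their change in bond order that the two breaking bonds have made, the charge on C9, the charge on C3, the charge on S1 and the synchronicity, all at the transition state.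

One more comparison of the barriers belongs in these notes: the barrier in electronic energy above the reactant at its lowest located minimum at B3LYP-D3(BJ)/def2-SVP in the gas phase on the Z-alkene path, 16.4 kcal/mol, is higher than that on the E-alkene path, 15.3 kcal/mol.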